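Question: in the step `COC(=O)[N-:3][N+:9](C)=[CH2:8].C[CH:6]=[CH2:5]>>COC(=O)[N:3]1[N:9](C)[CH2:8][C@@H:6](C)[CH2:5]1`, which bonds change, what barrier does it have in two kinds of calculation, and where does it stand among the steps of its class?

The step drawn here, read from left to right, is a 1,3-dipolar cycloaddition of an azomethine imine to an alkene.

The bonds to be made are C8-C6 and N3-C5. No link between two atoms is broken outright: C8-N9 drops to a single bond, and C6-C5 drops to a single bond. In the dipole, N3 carries the formal negative charge and a methoxycarbonyl group. N9 carries the formal positive charge and a methyl group, and it stands between N3 and the methylene carbon C8. The alkene is propene: C5 is its terminal methylene carbon, and C6 is its inner carbon, bearing a methyl group and one hydrogen. The new bonds join the methylene end C8 to the methyl-bearing C6, and the anionic N3 to the terminal C5. The product holds a new five-membered ring of N3, N9, C8, C6 and C5 and has no formal charges; C6 is now a stereocentre, and N3 bears C5 beside its methoxycarbonyl group.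

On geometries from B3LYP-D3(BJ)/def2-SVP throughout: electronic energies in the gas phase, with barriers from the separated molecules. This step's barrier reads 3.0 kcal/mol at B3LYP-D3(BJ)/def2-SVP and 7.5 kcal/mol at B3LYP-D3(BJ)/def2-TZVP, a move by +4.5 kcal/mol. Computed alike, 339 steps of its class show a median move of +4.9 kcal/mol; between +3.8 kcal/mol and +6.1 kcal/mol fall eight of ten moves: this step lies inside that span. The B3LYP-D3(BJ)/def2-TZVP barrier of a next step computed alike is estimated from its B3LYP-D3(BJ)/def2-SVP barrier by adding the class's median, and 1.2 kcal/mol is the allowance: eight of ten or more of the steps counted came within the allowance. With no median added, this step's two barriers, 3.0 kcal/mol and 7.5 kcal/mol, are 4.5 kcal/mol apart; with the median added the sum reads 7.9 kcal/mol and misses by 0.4 kcal/mol: within the allowance. This step belongs to the 339 steps counted.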